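The reacting atoms of `[F:6][C:1][F:9].O=C(C(F)(F)F)[C:7]#[C:2]c1ccccc1>>O=C(C(F)(F)F)[C:7]1=[C:2](c2ccccc2)[C@:1]1([F:6])[F:9]` carry these groups: C1 bears the two fluorine atoms F6 and F9 and nothing else, C7 bears a carbonyl carbon, itself joined to a trifluoromethyl group, and C2 bears a phenyl ring. The step drawn here, read from left to right, is an addition of a singlet carbene to an alkyne (a cyclopropene forms). On the left stand two molecules. One is difluorocarbene, `[F:6][C:1][F:9]`, a neutral carbon with two neighbours, F6 and F9. The other, `O=C([C:7]#[C:2]c1ccccc1)C(F)(F)F`, is an alkynyl ketone: its chain runs from the phenyl ring through C2 and C7 to the carbonyl carbon, which carries the oxygen and the trifluoromethyl group. On the right stands one molecule, `O=C([C:7]1=[C:2](c2ccccc2)[C:1]1([F:6])[F:9])C(F)(F)F`. The two sides hold the same atoms: one carbene and one alkyne combine into one product, with nothing split off. The ring of the product has three atoms, C1, C2 and C7. Two bonds are new, C1-C7 and C1-C2, and both end at the former carbene carbon, which has four neighbours in the product: F6, F9, C7 and C2. The C7-C2 bond is a triple bond in the alkyne and a double bond in the ring. C7 and C2 each have two neighbours in the alkyne and three in the product, two of the three being ring atoms. No pair of atoms bonded on the left stands apart on the right.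

Each reaction energy is taken between the separate, relaxed molecules of the two sides; electronic energies in the gas phase are used throughout; one set of geometries, optimised at B3LYP-D3(BJ)/def2-SVP, serves both levels. This step's reaction energy is -57.4 kcal/mol at B3LYP-D3(BJ)/def2-SVP and -50.7 kcal/mol at ωB97M-V/def2-TZVP: a shift of +6.7 kcal/mol. In this class, with 239 steps counted, the median shift is +6.1 kcal/mol, with eight of ten between +5.0 kcal/mol and +7.3 kcal/mol; among those counted, this step lies inside that span. As to a further step of the class, the class's rule gives its reaction energy at ωB97M-V/def2-TZVP as the one at B3LYP-D3(BJ)/def2-SVP plus 6.1 kcal/mol, give or take 1.2 kcal/mol, that span's farthest reach from its median; the margin tells how well the one level can stand in for the other in this class, not how accurate either is. On this step: -57.4 kcal/mol plus 6.1 kcal/mol gives -51.3 kcal/mol; the value computed at ωB97M-V/def2-TZVP is -50.7 kcal/mol; the difference, 0.6 kcal/mol, is inside the margin.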